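Start with what hangs on the reacting atoms in `N#CC[C:3]#[N+:5][S-:4].C/[CH:7]=[N:1]/c1ccc(F)cc1>>C[C@H:7]1[S:4][N:5]=[C:3](CC#N)[N:1]1c1ccc(F)cc1`: C3 carries a methylene group that ends in a cyano group, S4 is the bare end of a short chain through N5, C7 carries a methyl group and a hydrogen, and N1 carries a phenyl ring with a fluorine para to that nitrogen. As drawn, from left to right, this step is a 1,3-dipolar cycloaddition of a nitrile sulfide to an imine.

The nitrile sulfide, `N#CC[C:3]#[N+:5][S-:4]`, is an open chain with a triple bond between C3 and N5, a formal plus charge on N5 and a formal minus charge on S4. The imine, `C/[CH:7]=[N:1]/c1ccc(F)cc1`, has a double bond between N1 and C7, with the nitrogen end bound to the ring and the carbon end bound to the methyl group. The product, `C[C@H]1SN=C(CC#N)N1c1ccc(F)cc1`, is one neutral molecule built on a five-membered ring of one sulfur, two nitrogens and two carbons, with the fluorophenyl ring attached to a ring nitrogen.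

Two bonds form. C3-N1 is new and joins the carbon of the nitrile sulfide to the imine nitrogen. S4-C7 is new and joins the sulfur to the imine carbon. C3-N5 is drawn as a triple bond on the left and as a double bond on the right. N1-C7 drops to a single bond. The formal charges of the nitrile sulfide are gone from the product. C7 now bears four different groups, namely hydrogen, methyl, S4 and N1, and the product is drawn with one configuration at this stereocentre.

The energies are electronic, in the gas phase; reaction energies are differences between the separate, relaxed molecules of the two sides; the geometries come from B3LYP-D3(BJ)/def2-SVP and stay the same at both levels. At M06-2X/def2-TZVP this step's reaction energy is -47.6 kcal/mol; at ωB97M-V/def2-TZVP it is -53.4 kcal/mol, a shift of -5.8 kcal/mol. In this class, with 69 steps counted, the median shift is -4.5 kcal/mol and eight of ten fall between -5.3 kcal/mol and -3.7 kcal/mol; this step, one of those counted, lies under that span. With a further step of this class in hand, the class's rule gives that step's reaction energy at ωB97M-V/def2-TZVP as the one at M06-2X/def2-TZVP less 4.5 kcal/mol, allowing 0.8 kcal/mol, as far as that span reaches from the median; the margin tells how well the one level can stand in for the other in this class, not how accurate either is. On this step: -47.6 kcal/mol less 4.5 kcal/mol gives -52.1 kcal/mol; the calculation at ωB97M-V/def2-TZVP has -53.4 kcal/mol, 1.3 kcal/mol away, outside the margin.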